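`CC(=O)N(C)c1cc[c:7]([O:8]/[CH:2]=[N:9]/C)nc1`

C7-N9 has to form and C7-O8 has to break in `CC(=O)N(C)c1cc[c:7]([O:8]/[CH:2]=[N:9]/C)nc1>>CC(=O)N(C)c1cc[c:7]([N:9](C)[CH:2]=[O:8])nc1`. Take the left side of the drawing. C7 is a carbon of a six-membered ring that holds one ring nitrogen, and C7 stands right beside that nitrogen. O8 hangs on C7, C2 hangs on O8, and C2 carries a hydrogen and a double bond to N9, which bears a methyl group. On the right side N9 sits on C7 and still bears its methyl group, while C2 is now a formyl carbon. So O8-C2 rises to a double bond and C2-N9 drops to a single bond. The acetyl group and its nitrogen on the other side of the ring are drawn alike on both sides. The step drawn here, read from left to right, is a Chapman rearrangement.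

What the drawing leaves open is a matter of energy. How high is the saddle point between these two minima? How much energy separates the two ends of the step? And how far do those two numbers differ from one level of theory to another?

The saddle point and the minima on both sides were optimised at B3LYP-D3(BJ)/def2-SVP, and every other level here is a single point on those structures. Here the level is B3LYP-D3(BJ)/def2-SVP in the gas phase, energies are told in electronic energy and a barrier is measured from the reactant at its lowest located minimum, save where something else is named. Carrying N9 over to C7 takes a barrier that comes to 42.4 kcal/mol above the reactant at its lowest located minimum, in electronic energy at B3LYP-D3(BJ)/def2-SVP in the gas phase. The whole step comes with a reaction energy that comes to -23.8 kcal/mol between the reactant and the product, each at its lowest located minimum, in electronic energy at B3LYP-D3(BJ)/def2-SVP in the gas phase.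

The first single point uses M06-2X/def2-TZVP. On those structures the step has a barrier that comes to 44.6 kcal/mol above the reactant at its lowest located minimum, in electronic energy at M06-2X/def2-TZVP//B3LYP-D3(BJ)/def2-SVP in the gas phase. The two ends come with a reaction energy that comes to -20.9 kcal/mol between the reactant and the product, each at its lowest located minimum, in electronic energy at M06-2X/def2-TZVP//B3LYP-D3(BJ)/def2-SVP in the gas phase. Going from B3LYP-D3(BJ)/def2-SVP to M06-2X/def2-TZVP//B3LYP-D3(BJ)/def2-SVP, in electronic energy in the gas phase, raises the barrier, counted from the reactant at its lowest located minimum, by 2.2 kcal/mol.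

The second single point, on the same structures, uses PBE0-D3(BJ)/def2-TZVP. This one gives the step a barrier that comes to 40.4 kcal/mol above the reactant at its lowest located minimum, in electronic energy at PBE0-D3(BJ)/def2-TZVP//B3LYP-D3(BJ)/def2-SVP in the gas phase. For the two ends it gives a reaction energy that comes to -22.7 kcal/mol between the reactant and the product, each at its lowest located minimum, in electronic energy at PBE0-D3(BJ)/def2-TZVP//B3LYP-D3(BJ)/def2-SVP in the gas phase. Going from B3LYP-D3(BJ)/def2-SVP to PBE0-D3(BJ)/def2-TZVP//B3LYP-D3(BJ)/def2-SVP, in electronic energy in the gas phase, lowers the barrier, counted from the reactant at its lowest located minimum, by 2.0 kcal/mol.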